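Which groups sit on or next to the reacting atoms in `[CH:9]#[N+:8][NH-:7].CC[C:4](C)=[CH2:1]>>CC[C@:4]1(C)[CH:9]=[N:8][NH:7][CH2:1]1`? The nitrile imine `[CH:9]#[N+:8][NH-:7]` is a chain of three atoms with one hydrogen at each end: C9 bears one, N7 bears one, and N8 between them bears none. The alkene `CC[C:4](C)=[CH2:1]` has a bare methylene end at C1, with two hydrogens. Its other alkene carbon, C4, bears a methyl group and an ethyl group and has no hydrogen.

As drawn, from left to right, this step is a 1,3-dipolar cycloaddition of a nitrile imine to an alkene.

Where do the drawn charges stand? In the nitrile imine, N8 has a formal positive charge and N7 a formal negative charge, and the molecule as a whole is neutral. C9 is joined to N8 by a triple bond, and N8 is joined to N7 by a single bond. The alkene carries no formal charge, and its two carbons are joined by the double bond C4-C1.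

Which bonds change, and between which atoms? Two bonds form: C9-C4 joins the carbon end of the chain to the alkene carbon that bears the methyl and ethyl groups, and N7-C1 joins the nitrogen end to the methylene carbon. C9-N8 drops to a double bond. C4-C1 drops to a single bond.

What is new in the product? The structure `CC[C@:4]1(C)[CH:9]=[N:8][NH:7][CH2:1]1` is neutral, with no formal charges, and holds a new five-membered ring. C4 now bears four carbons, and it is drawn with one defined configuration. C9 bears its hydrogen and a double bond to N8, N7 bears its hydrogen, and C1 is a methylene group between N7 and C4.

Electronic energies in the gas phase, barriers from the separated molecules; both levels on geometries from B3LYP-D3(BJ)/def2-SVP. +3.4 kcal/mol: by so much this step's barrier moves from B3LYP-D3(BJ)/def2-SVP, 8.2 kcal/mol, to ωB97M-V/def2-TZVP, 11.6 kcal/mol. Among the 173 steps of its class computed alike the median move is +3.7 kcal/mol; between +3.0 kcal/mol and +5.3 kcal/mol lie eight of ten: this step lies inside that span. A next step of this class computed alike: its barrier at B3LYP-D3(BJ)/def2-SVP plus the class's median, give or take 1.6 kcal/mol, is what to expect at ωB97M-V/def2-TZVP: it held in eight of ten or more of these steps. For this step too the sum came within the allowance: 11.9 kcal/mol, 0.3 kcal/mol from its barrier at ωB97M-V/def2-TZVP; without the median added the miss is 3.4 kcal/mol; this step is itself among the 173 steps counted.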